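How high is the climb from this open chain to a five-membered ring? The step as drawn is `C[Si](C)(C)[C-:9]([CH:3]=[CH2:5])[N+:2](C)=[CH2:1]>>C[Si](C)(C)[C:9]1=[CH:3][CH2:5][CH2:1][N:2]1C`.

As drawn, from left to right, this step is a 1,5-electrocyclisation of a C-vinyl azomethine ylide.

Start with the left-hand side. C9 bears the formal negative charge and N2 the formal positive charge. C9 also holds a trimethylsilyl group and the vinyl carbons C3 and C5, while N2 holds a methyl group and a double bond to C1. That leaves C1 and C5 as the two methylene ends of the chain. On the right-hand side the formal charges are gone, and the silyl and methyl groups stay where they were. C1-C5 is the new bond, and the new ring runs through N2, C1, C5, C3 and C9. N2-C1 drops to a single bond, C3-C5 drops to a single bond, and C9-C3 rises to a double bond.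

That raises some questions. How close are the two ends at the saddle point, and how much of the new bond exists there? What are the other three bonds doing at that moment? What happens to the charge on C1 and C5?

By bond order is meant the Wiberg bond order in the IAO basis, by charge the IAO charge, at B3LYP-D3(BJ)/def2-SVP.

The optimised saddle structure has C1-C5 at 2.44 Å at the transition state and a bond order of 0.43 for C1-C5. C1-C5 stands at 32% of its change in bond order, and the transition state is early.

Along the chain, the same structure carries a bond order of 1.31 for N2-C1 at the transition state, a bond order of 1.46 for C3-C5 and a bond order of 1.47 for C9-C3. Along the path the bonds change in one stage.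

Now for the charges on the two ends. One end carries a charge of -0.30 e on C1 at the reactant end of the path, against a charge of -0.25 e on C1 at the transition state. The other carries a charge of -0.37 e on C5 at the reactant end of the path, against a charge of -0.35 e on C5 at the transition state.

That brings us back to the opening question, the height of the climb. Here, what follows is electronic energy at ωB97M-V/def2-TZVP on geometries from B3LYP-D3(BJ)/def2-SVP in the gas phase wherever nothing else is named, with each barrier counted from the minimum at the reactant end of the path.

Keeping the structures of the saddle point and of the minima on both sides as B3LYP-D3(BJ)/def2-SVP gave them, the barrier in electronic energy above the minimum at the reactant end of the path in the gas phase is 9.2 kcal/mol at B3LYP-D3(BJ)/def2-SVP, 8.5 kcal/mol at B3LYP/6-31G(d), 8.7 kcal/mol at ωB97X-D/6-311+G(d,p), 8.6 kcal/mol at ωB97X-D/def2-SVP and 8.5 kcal/mol at ωB97M-V/def2-TZVP.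

Does a continuum medium around the molecule move that figure? For a polar case, going from the gas phase to the SMD (solvation model based on density) continuum model of acetonitrile at B3LYP-D3(BJ)/def2-SVP, in electronic energy, moves the barrier, counted from the reactant at its lowest located minimum, by 0.3 kcal/mol, which counts as about the same. For a hydrocarbon case, going from the gas phase to the SMD (solvation model based on density) continuum model of toluene at B3LYP-D3(BJ)/def2-SVP, in electronic energy, moves the barrier, counted from the reactant at its lowest located minimum, by 0.0 kcal/mol, which counts as about the same.

And where does the step end? Ring closure finishes with C1-C5 at 1.54 Å at the product end of the path, and the energy balance of the whole step is a -47.3 kcal/mol reaction energy in electronic energy between the minima at the two ends of the path at ωB97M-V/def2-TZVP//B3LYP-D3(BJ)/def2-SVP in the gas phase.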